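In `[CH2:1]=[CH2:2].C[NH:9][C:8](=O)C#N>>C[NH:9][CH2:2][CH2:1][C:8](=O)C#N`, C1-C8 and C2-N9 have to be made and N9-C8 has to be broken. The bonds that change in this step: a carbon-carbon bond forms, a carbon-nitrogen bond forms, a carbon-nitrogen bond breaks and a carbon-carbon double bond becomes a single bond; the members of its class, steps that start from two molecules, drawn from a public data set and recomputed here, share this pattern. Of a structure only the changing bonds, and which of them have an atom in common, decide on membership; 10 non-hydrogen atoms is the largest member's size. One partner, `[CH2:1]=[CH2:2]`, is ethene: C1 and C2 are its two methylene carbons, joined by the double bond and each bearing two hydrogens. The other partner, `C[NH:9][C:8](=O)C#N`, is an amide. Its carbonyl carbon C8 bears the oxygen, the cyano group and N9, and N9 bears a methyl group and one hydrogen. The bond that breaks, N9-C8, is the amide bond itself. Neither C1 nor C2 carries a substituent, so the labels alone tell the two ends of ethene apart: C1 is the end that bonds to C8, and C2 is the end that bonds to N9. At the saddle point the reacting atoms form a ring of four atoms, with C1, C2, N9 and C8 in that order round it. In the product, `C[NH:9][CH2:2][CH2:1][C:8](=O)C#N`, C2-C1 drops to a single bond and is a two-carbon chain between N9 and C8. C8 is now a ketone carbon bearing C1 where it bore N9, and N9 is now an amine nitrogen bearing C2 where it bore C8. Counted from the separated molecules: electronic energies, gas phase, geometries from B3LYP-D3(BJ)/def2-SVP throughout. The barrier of this step: 50.7 kcal/mol at B3LYP-D3(BJ)/def2-SVP; 54.1 kcal/mol at ωB97M-V/def2-TZVP; the move, +3.4 kcal/mol. That move has a median of +3.7 kcal/mol in its class (217 steps computed alike) and runs from +2.1 kcal/mol to +5.5 kcal/mol in eight of ten: this step lies inside that span. Take the barrier at B3LYP-D3(BJ)/def2-SVP of a next step computed alike and add the median of its class; the barrier at ωB97M-V/def2-TZVP should lie within 1.8 kcal/mol of that: the sum lay that near in eight of ten or more of the steps counted. With nothing added this step's barriers at B3LYP-D3(BJ)/def2-SVP and at ωB97M-V/def2-TZVP lie 3.4 kcal/mol apart; with the median added the sum reads 54.4 kcal/mol and misses by 0.3 kcal/mol: within the allowance. The 217 steps counted include this step.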